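`[CH:6]#[N+:2][S-:5].c1cc([C:1]2=[CH:7]CCC2)co1`

On the alkene side, C1 carries a furyl group and a ring methylene, while C7, its partner across the double bond, carries one hydrogen and a ring methylene. The ring of this alkene is a cyclopentene. The other partner is a three-atom chain: C6 carries one hydrogen, N2 in the middle bears a positive formal charge, and S5 at the end bears a negative one. The reaction as drawn is `[CH:6]#[N+:2][S-:5].c1cc([C:1]2=[CH:7]CCC2)co1>>c1cc([C@:1]23CCC[C@H:7]2[CH:6]=[N:2][S:5]3)co1`.

The step drawn here, read from left to right, is a 1,3-dipolar cycloaddition of a nitrile sulfide to an alkene. Two bonds form, C6-C7 and S5-C1. C7-C1 drops to a single bond, and C6-N2 is drawn triple on the left and double on the right. The product holds a new five-membered ring fused onto the cyclopentane.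

The forecaster reasoned that a nitrile sulfide is a weakly bound dipole of high energy. The forecaster thought that its frontier-orbital gap toward an alkene should be small. The barrier should then lie below that of more stabilized dipoles. The furyl group was thought to lower the barrier slightly. The trisubstituted alkene should raise it somewhat. For the overall change, the forecaster argued that two new sigma bonds should replace the alkene pi bond and the weak pi system of the dipole. Loss of conjugation at the furyl group and the fused ring system should cost some energy. The forecaster concluded that the instability of the nitrile sulfide should outweigh these costs.

Unless something else is named, an energy here is an electronic energy at ωB97M-V/def2-TZVP on geometries from B3LYP-D3(BJ)/def2-SVP in the gas phase, and a barrier is counted from the separated molecules. The calculation finds a barrier in electronic energy above the separated molecules at ωB97M-V/def2-TZVP//B3LYP-D3(BJ)/def2-SVP in the gas phase that comes to 9.5 kcal/mol. The blind forecast of 11.0 kcal/mol for the barrier in electronic energy above the separated molecules at ωB97M-V/def2-TZVP//B3LYP-D3(BJ)/def2-SVP in the gas phase came out 1.5 kcal/mol too high, which counts as a hit.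

With the zero-point term included, the step has a barrier in electronic energy with zero-point energy above the separated molecules at ωB97M-V/def2-TZVP//B3LYP-D3(BJ)/def2-SVP in the gas phase that comes to 10.7 kcal/mol. The enthalpy of activation is the heat content of the saddle point minus that of the separated molecules, with zero-point and thermal energy included. For this quantity the step shows a barrier in enthalpy above the separated molecules at ωB97M-V/def2-TZVP//B3LYP-D3(BJ)/def2-SVP in the gas phase that comes to 10.0 kcal/mol. Going from electronic energy to enthalpy at B3LYP-D3(BJ)/def2-SVP in the gas phase moves the barrier, counted from the separated molecules, by 0.5 kcal/mol, which counts as about the same.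

Free energy comes next, with a barrier in free energy (harmonic, 1 atm) above the separated molecules at ωB97M-V/def2-TZVP//B3LYP-D3(BJ)/def2-SVP in the gas phase that comes to 21.7 kcal/mol. Going from electronic energy to free energy (harmonic, 1 atm) at B3LYP-D3(BJ)/def2-SVP in the gas phase raises the barrier, counted from the separated molecules, by 12.2 kcal/mol. The treatment of the low modes turns this into a barrier in free energy (low modes after Grimme, 1 atm) above the separated molecules at ωB97M-V/def2-TZVP//B3LYP-D3(BJ)/def2-SVP in the gas phase that comes to 22.3 kcal/mol. A change of standard state gives a barrier in free energy (harmonic, 1 M) above the separated molecules at ωB97M-V/def2-TZVP//B3LYP-D3(BJ)/def2-SVP in the gas phase that comes to 19.8 kcal/mol. Both changes applied, the step has a barrier in free energy (low modes after Grimme, 1 M) above the separated molecules at ωB97M-V/def2-TZVP//B3LYP-D3(BJ)/def2-SVP in the gas phase that comes to 20.4 kcal/mol. Going from electronic energy to free energy (low modes after Grimme, 1 M) at B3LYP-D3(BJ)/def2-SVP in the gas phase raises the barrier, counted from the separated molecules, by 10.9 kcal/mol.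

The step ends with a -36.4 kcal/mol reaction energy in electronic energy between the minima at the two ends of the path at B3LYP-D3(BJ)/def2-SVP in the gas phase. The same path carries a -45.1 kcal/mol reaction energy in electronic energy between the minima at the two ends of the path at ωB97M-V/def2-TZVP//B3LYP-D3(BJ)/def2-SVP in the gas phase. The step also has a -51.2 kcal/mol reaction energy in electronic energy between the separate, relaxed molecules of the two sides at ωB97M-V/def2-TZVP//B3LYP-D3(BJ)/def2-SVP in the gas phase. The blind forecast of -45.0 kcal/mol for the reaction energy in electronic energy between the separate, relaxed molecules of the two sides at ωB97M-V/def2-TZVP//B3LYP-D3(BJ)/def2-SVP in the gas phase came out 6.2 kcal/mol too high.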